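`Brc1ccc([C@H:7]2[CH2:4][CH:9]=[N:5]2)cc1`

A bromophenyl group and one hydrogen sit on C7, and the bromine stands para to that attachment on the benzene ring. Next to C7 in the ring lie C4, a methylene carbon with two hydrogens, and N5, which carries neither a hydrogen nor a substituent. C9 is bound to C4 and doubly bound to N5, and it bears one hydrogen. The bromophenyl group is thus the one substituent on the ring, and all the other positions hold hydrogen or nothing.

The reactant `Brc1ccc([C@H]2CC=N2)cc1` is a four-membered ring of three carbons and one nitrogen, with one double bond in the ring and one stereocentre as drawn. Its labelled form is `Brc1ccc([C@H:7]2[CH2:4][CH:9]=[N:5]2)cc1`.

In this step the ring opens. C4-C7 breaks, and it is the one bond that is lost. C4-C9 rises to a double bond. N5-C7 rises to a double bond. C9-N5 drops to a single bond. No hydrogen changes its carbon in the drawn structures, and the four ring atoms remain linked as an open chain running C7, N5, C9, C4.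

The product `C=C/N=C/c1ccc(Br)cc1`, labelled `Brc1ccc(/[CH:7]=[N:5]/[CH:9]=[CH2:4])cc1`, is an open-chain azadiene with two double bonds joined through a single bond. The bromophenyl group stays on C7 along with its hydrogen, and the bromine stays on the benzene ring. N5 now stands inside the chain, still bare of substituents. C9 keeps its one hydrogen, and C4 has become a methylene end. The stereocentre of the reactant is gone, and the product is drawn with the bromophenyl group and C9 on opposite sides of the new carbon-nitrogen double bond.

For this reaction's class there is a card, counted over 46 reactions that we computed ourselves; as drawn, each is a four-electron ring opening of a 1-azetine, and each has a path that joins its two ends; all of them are computed here along the path that forms the new carbon-nitrogen double bond in the (E) form, and start from a 1-azetine with a group at position 4, the saturated carbon on nitrogen. Energies are electronic energies at ωB97M-V/def2-TZVP//B3LYP-D3(BJ)/def2-SVP in the gas phase; a barrier counts from the minimum at the reactant end of the path. From 26.7 kcal/mol to 34.4 kcal/mol run the middle eight tenths of the card's barriers; the median of all is 30.6 kcal/mol. How far such an estimate carries, the members show: left out in turn and given the median of the others, they are missed by 2.3 kcal/mol on the mean; for 59% of them the estimate lies within two kcal/mol. This reaction's own estimate, made without it, is 30.6 kcal/mol. Its calculated barrier is 29.9 kcal/mol. Among the card's barriers this one lies inside the span that holds eight of ten. The estimate is 0.7 kcal/mol too high; this miss is smaller than the card's mean error, 2.3 kcal/mol. At the saddle point, C4-C7 measures 2.06 Å to 2.11 Å in eight of ten of the card's reactions, 2.09 Å by the card's estimate and 2.09 Å in the calculation. The saddle point is central, judged by how far the bond changes have come.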